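`C[C:9]1=[C:5](C(=O)C(F)(F)F)[C@@H:4]2CC[C@H:3]1[C:1]2=[O:2]`

A synthetic chemist looks at the groups first: in this bridged ketone a methyl group sits on C9 and a trifluoroacetyl group on C5, the two alkene carbons next to the ring-junction carbons C3 and C4, as the reaction shows: `C[C:9]1=[C:5](C(=O)C(F)(F)F)[C@@H:4]2CC[C@H:3]1[C:1]2=[O:2]>>C[C:9]1=[CH:3]CC[CH:4]=[C:5]1C(=O)C(F)(F)F.[C-:1]#[O+:2]`.

The step drawn here, read from left to right, is a cheletropic loss of carbon monoxide from a cyclic ketone to a diene.

The left side is one molecule. Its six-membered ring runs through C3, C9, C5, C4 and two methylene carbons, and C5-C9 is drawn as the double bond of that ring. The carbonyl carbon C1 spans the ring as a one-atom bridge, tied to both C3 and C4, with O2 double-bonded to it. C3 and C4 are stereocentres as drawn, and each carries one hydrogen and one of the methylene carbons. The trifluoroacetyl group on C5 is a second ketone, and its carbonyl carbon holds the trifluoromethyl group.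

The right side is two molecules. One is carbon monoxide, made of C1 and O2, drawn with a triple bond, a formal negative charge on C1 and a formal positive charge on O2. The other is a six-membered ring with two carbon-carbon double bonds and no stereocentre. No new bond joins two separate atoms here: C4-C1 breaks and C3-C1 breaks. In the ring, C4-C5 rises to a double bond, C9-C3 rises to a double bond, and C5-C9 drops to a single bond. C3 and C4 are now the two ends of the diene, while C9 and C5 are its inner carbons.

By reaction energy is meant the difference between the separate, relaxed molecules of the two sides; all energies are electronic energies in the gas phase; the geometries come from B3LYP-D3(BJ)/def2-SVP and stay the same at both levels.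

At B3LYP-D3(BJ)/def2-SVP this step's reaction energy is 15.3 kcal/mol; at ωB97M-V/def2-TZVP it is 10.8 kcal/mol: a shift of -4.5 kcal/mol.

Over 454 counted steps of this class, the same change of level shifts the reaction energy by -4.6 kcal/mol in the median, by -6.5 kcal/mol to -3.4 kcal/mol in eight of ten; this step is among those counted and lies inside that span.

Given a further step of the class, its reaction energy at B3LYP-D3(BJ)/def2-SVP less 4.6 kcal/mol stands for the one at ωB97M-V/def2-TZVP, give or take 1.9 kcal/mol (how far the span above reaches from its median); the margin tells how well the one level can stand in for the other in this class, not how accurate either is.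

This step by the rule: 15.3 kcal/mol less 4.6 kcal/mol comes to 10.7 kcal/mol; the calculation at ωB97M-V/def2-TZVP has 10.8 kcal/mol, a gap of 0.1 kcal/mol, inside the margin.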